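Bonds to track in `O=[C:7]=[CH2:5].FC(F)(F)C=[C:4]=[O:6]>>O=[C:7]1[CH2:5]/[C:4](=C/C(F)(F)F)[O:6]1`: C5-C4, C7-O6, C5-C7 and C4-O6.

The step drawn here, read from left to right, is a [2+2] cycloaddition of two ketenes to a 4-alkylidene beta-lactone (the diketene type).

Now the two partners as drawn. The molecule `[CH2:5]=[C:7]=O` is ketene itself: C7 is its middle carbon, double-bonded on one side to an unlabelled oxygen and on the other to C5, a methylene end with two hydrogens. The molecule `[O:6]=[C:4]=CC(F)(F)F` is a substituted ketene: C4 is its middle carbon, double-bonded on one side to O6 and on the other to an unlabelled carbon. That unlabelled carbon bears one hydrogen and the trifluoromethyl group. O6 is a terminal oxygen with nothing else on it. Both molecules are neutral, and the drawn structures carry no formal charges anywhere.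

Two bonds form and none breaks. C5-C4 forms, joining the methylene end of ketene to the middle carbon of the substituted ketene. C7-O6 forms, joining the middle carbon of ketene to the oxygen of the substituted ketene. C5-C7 drops to a single bond. C4-O6 drops to a single bond.

New in `O=[C:7]1[CH2:5]/[C:4](=C/C(F)(F)F)[O:6]1` is a four-membered ring made of C7, C5, C4 and O6. In that ring C7 bears the unlabelled oxygen as a carbonyl oxygen, C5 bears its two hydrogens, and C4 bears a double bond to the unlabelled carbon outside the ring, which has kept its hydrogen and its trifluoromethyl group.

In this class two molecules meet at the saddle point; level, geometries and harmonic frequencies: B3LYP-D3(BJ)/def2-SVP, gas phase; both barriers count from the separated molecules.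

Added here is the change in zero-point energy, the energy that a molecule's vibrations keep even at absolute zero.

A correction of +2.3 kcal/mol leads from 17.9 kcal/mol in electronic energy to 20.2 kcal/mol with zero-point energy.

In the 272 reactions counted for this class the median correction is +1.3 kcal/mol, four in five from +0.8 kcal/mol to +1.9 kcal/mol.

Among these reactions a correction of +1.3 kcal/mol brought the electronic barrier to the one with zero-point energy, within a margin of 0.6 kcal/mol, in at least four cases in five.

For this reaction the sum is 19.2 kcal/mol, the computed barrier 20.2 kcal/mol: a gap of 1.0 kcal/mol, outside the margin.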